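I start at the reactant end, with every bond still as drawn. The molecule is `[H]/N=[CH:8]/[O:5]/[CH:9]=[CH:3]/O`. I read it left to right. An imine nitrogen is double bonded to C8. C8 carries one hydrogen and is single bonded to O5. O5 is the bridge: on its other side sits C9. C9 is double bonded to C3, and C3 bears a hydroxyl group. That is the whole chain.

Now the product, `[H]/N=[CH:8]/[CH:3](O)[CH:9]=[O:5]`. C8 is still the imine carbon, but its partner has changed. It is attached to C3. C3 keeps its hydroxyl group and is single bonded to C9. C9 is now an aldehyde carbon, double bonded to O5.

I list the changes. C8-C3 forms. C8-O5 breaks. C9-O5 rises to a double bond. C9-C3 drops to a single bond. The imine carbon leaves the oxygen and lands on the carbon two atoms along. The reacting atoms are C8, O5, C9 and C3, and at the transition state they form a ring of four atoms.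

My questions. Where do C8 and C3 stand at the start of the stretch in which the bonds change? Where on that stretch does the transition state lie? How high is it? How many stages does the path have? Where do the atoms stand at the end?

Two conventions before any number. For the bonds, by bond order is meant the Wiberg bond order in the IAO basis. For the energies, energies are given in electronic energy at B3LYP-D3(BJ)/def2-SVP in the gas phase, unless something else is named, and a barrier is counted from the minimum at the reactant end of the path.

I go to the start of the stretch and look at the two bonds on C8, the one to O5 and the contact to C3. In the calculation, at 1% of the stretch of the path in which the bonds change the electronic energy at B3LYP-D3(BJ)/def2-SVP in the gas phase is 19.9 kcal/mol above the minimum at the reactant end of the path, with C8-C3 at 2.36 Å (bond order 0.04), C8-O5 at 1.40 Å (0.97).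

Next I want the top of the path. On its location, the transition state lies at 42% of the stretch of the path in which the bonds change. I look at the same two bonds there: at 42% of the stretch of the path in which the bonds change the electronic energy at B3LYP-D3(BJ)/def2-SVP in the gas phase is 58.3 kcal/mol above the minimum at the reactant end of the path, with C8-C3 at 2.08 Å (bond order 0.40), C8-O5 at 1.79 Å (0.50). I note the verdict on its position: judged by how far the bond changes have come, the transition state is central.

Now each bond on its own clock. For the one that is made, C8-C3 is half changed at 47% of the stretch of the path in which the bonds change. For the one that is given up, C8-O5 is half changed at 41% of that stretch.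

Is there any stop along the way? The computed profile says that the path has a single stage.

Now the height. The climb comes out as a 58.3 kcal/mol barrier in electronic energy above the minimum at the reactant end of the path at B3LYP-D3(BJ)/def2-SVP in the gas phase. On the same geometries the second method yields a 59.9 kcal/mol barrier in electronic energy above the minimum at the reactant end of the path at ωB97M-V/def2-TZVP//B3LYP-D3(BJ)/def2-SVP in the gas phase.

I finish on the product side. I check the distance from C8 to O5 and the new link from C8 to C3. The calculation finds that at 99% of the stretch of the path in which the bonds change the electronic energy at B3LYP-D3(BJ)/def2-SVP in the gas phase is 11.0 kcal/mol above the minimum at the reactant end of the path, with C8-C3 at 1.64 Å (bond order 0.90), C8-O5 at 2.30 Å (0.04).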